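`[CH2:8]1[C@@H:1]([CH2:6]Nc2c(cccn2)NC(CC(F)(F)F)=O)[CH2:5][CH2:10][C@@:9]([CH2:7]1)([c:2]1[cH:3]cccc1)[OH:4]`

Every bond stays in place across this step, and C1 and C9 keep their configurations on both sides. The pyridine ring, the amide with its trifluoromethyl end, the phenyl and the hydroxyl all come through intact.

`[CH2:8]1[C@@H:1]([CH2:6]Nc2c(cccn2)NC(CC(F)(F)F)=O)[CH2:5][CH2:10][C@@:9]([CH2:7]1)([c:2]1[cH:3]cccc1)[OH:4]`

The pyridine ring carries the amide nitrogen on one carbon and the amine nitrogen on its neighbour, and that amine nitrogen reaches through C6 to C1. The moving part is the ring C1-C5-C10-C9-C7-C8, with C1 holding the arm and C9 holding both the phenyl and the hydroxyl. What happens here is a cyclohexane ring moving out of its chair. In the chair, C6 on C1 is axial, O4 on C9 is equatorial and C2 on C9 is axial. OrbMol v2 (a neural network potential) gave both geometries and energies. The path starts from this chair, which need not be the lower one.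

The forecaster judged the starting chair strained, with C2 and C6 both axial on opposite faces and each pressing on the axial hydrogens of its own face, the phenyl worst of all. The forecaster reasoned that leaving the chair would splay these two groups outward and release part of that strain. That thought put the final form only modestly above the start, with the phenyl and C6 in pseudo-equatorial or bowsprit-like positions. The forecaster also noted that O4 and C6 lay on the same face, which could bring the hydroxyl toward the amine nitrogen or the pyridine ring, but counted this as a small bonus, as the long arm had to fold. The barrier, the forecaster thought, would sit a little below that of the unsubstituted ring, its fall held back by eclipsing along C5-C10 or C7-C8 around the crowded C9. The trifluoropropanamide end seemed too remote to contribute anything directly.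

Here is what the calculation found. The two minima are a chair and a boat-like form. C9-C2 turns as well on the way. The ring's puckering amplitude reads 0.57 Å at the top of the barrier, against 0.56 Å in the chair and 0.73 Å in the boat-like form. Counting starts at the starting form, in gas-phase electronic energy, unless said otherwise. This step carries a barrier of 9.3 kcal/mol in electronic energy. The path was followed from one starting conformer. On the barrier in electronic energy the forecaster offered 9.2 kcal/mol, which is 0.1 kcal/mol too low. The potential stands in for ωB97M-V in def2-TZVPD. Counted from the start, the final form is 4.2 kcal/mol higher in electronic energy. The guess for end minus start in electronic energy, 3.2 kcal/mol, was 1.0 kcal/mol too low. The ring then faces a barrier of 5.1 kcal/mol in electronic energy for the way back. Adding heat and entropy gives a free energy barrier of 9.5 kcal/mol at 298 K (Grimme's treatment of low modes), and the free energy of the step at 298 K comes to 4.1 kcal/mol. The step ends before the other chair, which was not calculated.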